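`CO[C:4]([O:3][CH2:5][C:2](c1ccc(C(F)(F)F)cc1)=[CH2:1])=[S:9]`

S9-C1 has to be made and O3-C5 has to be broken in the step `CO[C:4]([O:3][CH2:5][C:2](c1ccc(C(F)(F)F)cc1)=[CH2:1])=[S:9]>>CO[C:4](=[O:3])[S:9][CH2:1][C:2](c1ccc(C(F)(F)F)cc1)=[CH2:5]`. As drawn, from left to right, this step is a [3,3] rearrangement of an O-allylic thiono compound to the S-allylic thiolo compound, drawn as one step. On the left, C4 carries three partners: a methoxy group, S9 by a double bond and O3 by a single bond. O3 is joined to C5, a methylene carbon with two hydrogens, and C5 is joined to C2. C2 has no hydrogen: it bears a benzene ring, with a trifluoromethyl group at the ring position opposite to C2, and it holds C1 by a double bond. C1 is a methylene end with two hydrogens. Read along the bonds, the six atoms S9, C4, O3, C5, C2 and C1 form an open chain, with S9 and C1 at its two ends. The molecule on the right is an isomer of the one on the left. In it S9 joins C4 to C1, and O3 has C4 as its only neighbour among the heavy atoms. S9-C4 drops to a single bond, and C4-O3 rises to a double bond. C4 is now a carbonyl carbon that bears the methoxy group and S9. C2-C1 drops to a single bond, and C5-C2 rises to a double bond. C5 is the methylene end on this side, and C1 is a methylene carbon between S9 and C2. The comparison is of electronic energies in the gas phase; the geometries come from B3LYP-D3(BJ)/def2-SVP and stay the same at both levels; by reaction energy is meant the difference between the reactant and the product, each at its lowest located minimum. This step's reaction energy reads -16.8 kcal/mol at B3LYP-D3(BJ)/def2-SVP and -18.3 kcal/mol at ωB97M-V/def2-TZVP: a shift of -1.5 kcal/mol. For this class (344 counted steps), shifts run from -1.9 kcal/mol to -0.8 kcal/mol in eight cases of ten, with a median of -1.3 kcal/mol; among those counted, this step lies inside that span. As to a further step of the class, its reaction energy at B3LYP-D3(BJ)/def2-SVP less 1.3 kcal/mol stands for the one at ωB97M-V/def2-TZVP, usually to within 0.6 kcal/mol, that span's farthest reach from its median; what the margin covers is the shift's spread among the counted steps, not the error of either level. On this step: -16.8 kcal/mol less 1.3 kcal/mol gives -18.1 kcal/mol, where ωB97M-V/def2-TZVP gives -18.3 kcal/mol; the two values lie 0.2 kcal/mol apart, inside the margin.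

How often such an estimate holds was counted on some computed cases of the class; for further cases it may hold less often.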